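Look at the two molecules before anything else. In `[Br:7][C:9][Br:1]` the carbon C9 carries two bromine atoms, Br7 and Br1, and nothing besides. In `O=C1CCC[CH:3]=[CH:2]1` you see a six-membered ring with a carbonyl group, and C2 sits directly next to that carbonyl carbon, doubly bonded to C3; C3 continues into the chain of methylene groups. Now read the product, `O=C1CCC[C@@H:3]2[C@:9]([Br:7])([Br:1])[C@H:2]12`. What has happened? C9-C2 forms and C9-C3 forms, so a three-membered ring is fused onto the six-membered one. C2-C3 drops to a single bond. Both bromine atoms stay on C9.

How high is the barrier of this step? And does that question have one answer or several, for one and the same saddle point? You need a convention to begin with: what follows is electronic energy at ωB97M-V/def2-TZVP on geometries from B3LYP-D3(BJ)/def2-SVP in the gas phase wherever nothing else is named, with each barrier counted from the separated molecules. In that convention the saddle point has a barrier in electronic energy above the separated molecules at ωB97M-V/def2-TZVP//B3LYP-D3(BJ)/def2-SVP in the gas phase that comes to -0.5 kcal/mol.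

Now change the kind of energy, going through the kinds in turn. With the vibrational ground state counted in, you get a barrier in electronic energy with zero-point energy above the separated molecules at ωB97M-V/def2-TZVP//B3LYP-D3(BJ)/def2-SVP in the gas phase that comes to 0.4 kcal/mol. The thermal correction gives a barrier in enthalpy above the separated molecules at ωB97M-V/def2-TZVP//B3LYP-D3(BJ)/def2-SVP in the gas phase that comes to 0.2 kcal/mol. What does the free energy do? As the calculation has it, going from electronic energy to free energy (harmonic, 1 atm) at B3LYP-D3(BJ)/def2-SVP in the gas phase raises the barrier, counted from the separated molecules, by 12.5 kcal/mol. The result is a barrier in free energy (harmonic, 1 atm) above the separated molecules at ωB97M-V/def2-TZVP//B3LYP-D3(BJ)/def2-SVP in the gas phase that comes to 12.0 kcal/mol.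

Next, the soft vibrations. In the treatment after Grimme, each vibration's entropy is placed between that of a harmonic oscillator and that of a free rotor, closer to the rotor the softer the vibration is, while zero-point energy and enthalpy stay harmonic. Treated this way, the step has a barrier in free energy (low modes after Grimme, 1 atm) above the separated molecules at ωB97M-V/def2-TZVP//B3LYP-D3(BJ)/def2-SVP in the gas phase that comes to 13.0 kcal/mol. Keep that treatment, change the standard state, and you read a barrier in free energy (low modes after Grimme, 1 M) above the separated molecules at ωB97M-V/def2-TZVP//B3LYP-D3(BJ)/def2-SVP in the gas phase that comes to 11.1 kcal/mol.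

Now hold the geometries fixed and vary the level of theory. Side by side, the barrier in electronic energy above the separated molecules in the gas phase, always with the saddle point and the minima on both sides as optimised at B3LYP-D3(BJ)/def2-SVP, comes to -5.5 kcal/mol at B3LYP-D3(BJ)/def2-SVP, -3.6 kcal/mol at M06-2X/6-31G(d), -1.1 kcal/mol at M06-2X/def2-TZVP, 0.7 kcal/mol at ωB97X-D/def2-TZVP and -0.5 kcal/mol at ωB97M-V/def2-TZVP. Measured against the geometry's own level, going from B3LYP-D3(BJ)/def2-SVP to M06-2X/6-31G(d)//B3LYP-D3(BJ)/def2-SVP, in electronic energy in the gas phase, raises the barrier, counted from the separated molecules, by 1.9 kcal/mol. With the same functional in the other basis, going from B3LYP-D3(BJ)/def2-SVP to M06-2X/def2-TZVP//B3LYP-D3(BJ)/def2-SVP, in electronic energy in the gas phase, raises the barrier, counted from the separated molecules, by 4.4 kcal/mol. For the remaining comparison, going from B3LYP-D3(BJ)/def2-SVP to ωB97X-D/def2-TZVP//B3LYP-D3(BJ)/def2-SVP, in electronic energy in the gas phase, raises the barrier, counted from the separated molecules, by 6.2 kcal/mol.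

One number is still missing from the series of kinds: the harmonic free energy in the other standard state, for which the computed value is a barrier in free energy (harmonic, 1 M) above the separated molecules at ωB97M-V/def2-TZVP//B3LYP-D3(BJ)/def2-SVP in the gas phase that comes to 10.1 kcal/mol.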